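Two new bonds have to be made in `c1csc([C:8]#[N+:1][O-:4])c1.FC(F)(F)Oc1ccc([C:2]#[N:9])cc1>>FC(F)(F)Oc1ccc(-[c:2]2[o:4][n:1][c:8](-c3cccs3)[n:9]2)cc1`: C8-N9 and O4-C2. As drawn, nothing breaks outright. On the left, C8 carries the thiophene ring and N1 stands between C8 and O4. C2 and N9 make up the cyano group on the benzene ring that also bears the trifluoromethoxy group. C8-N1 and N9-C2 are drawn as triple bonds on the left, and on the right both are bonds of the new ring. In the product, C2, O4, N1, C8 and N9 make one five-membered ring, with the thiophene on C8 and the substituted benzene ring on C2. As drawn, from left to right, this step is a 1,3-dipolar cycloaddition of a nitrile oxide to a cyano group.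

For anyone planning to make this ring, the questions are plain. How high is the barrier to getting both ends of the nitrile oxide onto the cyano group? How much does that number depend on the level of theory behind it? Does every other level shift it the same way?

The structures come from one optimisation: the saddle point, where the reacting atoms form a ring of five atoms, and the minima on both sides were optimised at B3LYP-D3(BJ)/def2-SVP. Every other level here is a single point on those geometries. For the numbers, unless something else is named, barriers are counted from the separated molecules and given in electronic energy, in the gas phase, at B3LYP-D3(BJ)/def2-SVP.

Start with a change of basis set alone: from B3LYP-D3(BJ)/def2-SVP to B3LYP-D3(BJ)/def2-TZVP//B3LYP-D3(BJ)/def2-SVP the barrier, counted from the separated molecules, rises by 2.8 kcal/mol; both barriers are in electronic energy in the gas phase. Now a change of both functional and basis set: from B3LYP-D3(BJ)/def2-SVP to M06-2X/6-31G(d)//B3LYP-D3(BJ)/def2-SVP the barrier, counted from the separated molecules, rises by 3.2 kcal/mol; both barriers are in electronic energy in the gas phase. The third single point changes the functional and keeps the basis set: from B3LYP-D3(BJ)/def2-SVP to ωB97X-D/def2-SVP//B3LYP-D3(BJ)/def2-SVP the barrier, counted from the separated molecules, rises by 3.8 kcal/mol; both barriers are in electronic energy in the gas phase.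

Those are differences. The barrier itself is the number a chemist writes in the planning notes. Level after level on the same structures (the saddle point and the minima on both sides, from B3LYP-D3(BJ)/def2-SVP), the barrier in electronic energy above the separated molecules in the gas phase reads 9.8 kcal/mol at B3LYP-D3(BJ)/def2-SVP, 12.6 kcal/mol at B3LYP-D3(BJ)/def2-TZVP, 13.0 kcal/mol at M06-2X/6-31G(d) and 13.6 kcal/mol at ωB97X-D/def2-SVP.

The other end of the path is the product with its new ring, set against the two separate starting molecules. How much energy does the step give up at each level? For the optimised structures, the calculation gives a -57.4 kcal/mol reaction energy in electronic energy between the separate, relaxed molecules of the two sides at B3LYP-D3(BJ)/def2-SVP in the gas phase. The single point with the changed basis set has a -51.2 kcal/mol reaction energy in electronic energy between the separate, relaxed molecules of the two sides at B3LYP-D3(BJ)/def2-TZVP//B3LYP-D3(BJ)/def2-SVP in the gas phase. With both functional and basis set changed, the figure is a -65.2 kcal/mol reaction energy in electronic energy between the separate, relaxed molecules of the two sides at M06-2X/6-31G(d)//B3LYP-D3(BJ)/def2-SVP in the gas phase. The remaining single point, on the basis set of the geometry, has a -64.2 kcal/mol reaction energy in electronic energy between the separate, relaxed molecules of the two sides at ωB97X-D/def2-SVP//B3LYP-D3(BJ)/def2-SVP in the gas phase.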